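In the first partner, `CC/[CH:3]=[N+:2](/C)[O-:8]`, C3 carries an ethyl group and one hydrogen and is double-bonded to N2; N2 carries a methyl group and a formal positive charge, and its neighbour O8 a formal negative charge. In the second partner, `C[C:1](CO)=[CH2:5]`, C1 carries a methyl group and a hydroxymethyl group, while C5, at the other end of the double bond, is a bare methylene end. The step as drawn is `CC/[CH:3]=[N+:2](/C)[O-:8].C[C:1](CO)=[CH2:5]>>CC[C@@H:3]1[N:2](C)[O:8][CH2:5][C@@:1]1(C)CO`. The step drawn here, read from left to right, is a 1,3-dipolar cycloaddition of a nitrone to an alkene.

Two bonds form, C3-C1 and O8-C5. C3-N2 drops to a single bond, and C1-C5 drops to a single bond. The product, `CC[C@@H:3]1[N:2](C)[O:8][CH2:5][C@@:1]1(C)CO`, holds a five-membered ring: C3 is bonded to N2, N2 to O8, O8 to C5, C5 to C1, and C1 back to C3. It carries no formal charges, and both C3 and C1 are drawn as stereocentres. At the transition state the reacting atoms form a ring of five atoms, and its shape is exo, with methyl as the reference group on the alkene.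

What, then, is the barrier of this step? From which starting point is it counted, and how far does its value move when the same structures are treated at another level? A height for the climb needs a convention. Energies are given in electronic energy at ωB97M-V/def2-TZVP//B3LYP-D3(BJ)/def2-SVP in the gas phase and a barrier is counted from the separated molecules, unless something else is named. On that footing, the step has a 21.1 kcal/mol barrier at ωB97M-V/def2-TZVP//B3LYP-D3(BJ)/def2-SVP in the gas phase, in electronic energy, above the separated molecules.

The same saddle point carries a 26.6 kcal/mol barrier at ωB97M-V/def2-TZVP//B3LYP-D3(BJ)/def2-SVP in the gas phase, in electronic energy, above the complex of the two partners. The level used for the geometries gives its own view of the two zeros: counted from the complex of the two partners the barrier in electronic energy at B3LYP-D3(BJ)/def2-SVP in the gas phase is 8.6 kcal/mol higher than counted from the separated molecules. Keep basis-set superposition in mind: with a double-zeta basis, partners that sit close use each other's basis functions, so the complex and the saddle point both come out a few kcal/mol too low relative to the separated molecules.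

The second question concerns the method applied to fixed structures. One set of structures, the saddle point and the minima on both sides as optimised at B3LYP-D3(BJ)/def2-SVP, gives a barrier in electronic energy above the separated molecules in the gas phase of 14.0 kcal/mol at B3LYP-D3(BJ)/def2-SVP, 24.3 kcal/mol at B3LYP/6-31G(d), 20.5 kcal/mol at ωB97X-D/6-311+G(d,p), 22.9 kcal/mol at ωB97X-D/def2-TZVP and 21.1 kcal/mol at ωB97M-V/def2-TZVP. Each of these values can be set beside the first in that series. Taking them in order, set against B3LYP-D3(BJ)/def2-SVP, B3LYP/6-31G(d)//B3LYP-D3(BJ)/def2-SVP raises the barrier, counted from the separated molecules, by 10.3 kcal/mol; both barriers are in electronic energy in the gas phase. Next, set against B3LYP-D3(BJ)/def2-SVP, ωB97X-D/6-311+G(d,p)//B3LYP-D3(BJ)/def2-SVP raises the barrier, counted from the separated molecules, by 6.5 kcal/mol; both barriers are in electronic energy in the gas phase. Last, set against B3LYP-D3(BJ)/def2-SVP, ωB97X-D/def2-TZVP//B3LYP-D3(BJ)/def2-SVP raises the barrier, counted from the separated molecules, by 8.9 kcal/mol; both barriers are in electronic energy in the gas phase.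

There remains the place where the path ends, at the ring. The step has a -16.5 kcal/mol reaction energy at B3LYP-D3(BJ)/def2-SVP in the gas phase, in electronic energy, between the minima at the two ends of the path. It also has a -23.0 kcal/mol reaction energy at ωB97M-V/def2-TZVP//B3LYP-D3(BJ)/def2-SVP in the gas phase, in electronic energy, between the minima at the two ends of the path.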